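Which bonds have to be made and broken in `Brc1ccc([C:4]([CH:5]=[C:8]=[O:2])=[O:6])cc1.C1C[C:10](=[O:3])C1>>Brc1ccc([C:4]2=[CH:5][C:8](=[O:2])[O:3][C:10]3(CCC3)[O:6]2)cc1`?

The step drawn here, read from left to right, is a [4+2] cycloaddition of an alpha-oxoketene with a carbonyl compound to a 1,3-dioxin-4-one.

Which bonds are new? Two bonds form, O6-C10 and C8-O3, and each joins one partner to the other. No pair of bonded atoms comes apart, and every atom of both molecules stands in the product. All the other changes are changes of bond order.

What are the two molecules at the reacting atoms? In `[O:2]=[C:8]=[CH:5][C:4](=[O:6])c1ccc(Br)cc1`, C4 is a ketone carbon with a double bond to O6, and it carries a para-bromophenyl group. C5 is a carbon with one hydrogen, joined to C4 by a single bond and to C8 by a double bond. C8 is the ketene carbon, and O2 is its oxygen. In `[O:3]=[C:10]1CCC1`, which is cyclobutanone, C10 is the carbonyl carbon with a double bond to O3, and it stands in a four-membered ring with three methylene groups.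

What becomes of the drawn double bonds? C10-O3 drops to a single bond, O6-C4 drops to a single bond, and C5-C8 drops to a single bond. C4-C5 rises to a double bond.

What is new in `[O:2]=[C:8]1[CH:5]=[C:4](c2ccc(Br)cc2)[O:6][C:10]2(CCC2)[O:3]1`? It has a six-membered ring made of O6, C4, C5, C8, O3 and C10. C10 now bears two ring oxygens and is the spiro centre shared with the four-membered ring. C8 is now a carbonyl carbon in the ring, with O2 outside it.

Gas phase, electronic energies, barriers from the complex of the two partners; the geometries come from B3LYP-D3(BJ)/def2-SVP. Counted from the separated molecules this step's barrier at M06-2X/def2-TZVP is 3.4 kcal/mol: the two first bind to a complex 7.2 kcal/mol below them, and it is from that complex that the climb to the saddle point starts; so the barriers here count from it.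

This step's barrier is 10.6 kcal/mol at M06-2X/def2-TZVP and 9.7 kcal/mol at ωB97M-V/def2-TZVP: it moves by -0.9 kcal/mol. That move has a median of -1.1 kcal/mol in its class (248 steps computed alike) and runs from -1.5 kcal/mol to -0.7 kcal/mol in eight of ten: this step lies inside that span. The barrier at M06-2X/def2-TZVP with the class's median added came within 0.4 kcal/mol of the barrier at ωB97M-V/def2-TZVP in eight of ten or more of these steps: allow for as much on a next step of the class. This step's own sum, 9.5 kcal/mol, misses its barrier at ωB97M-V/def2-TZVP by 0.2 kcal/mol: within the allowance; with nothing added the two barriers lie 0.9 kcal/mol apart; this step is itself among the 248 steps counted.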